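`C[C:4]1=[C:2](C2CCCC2)[CH2:8][C:1](=O)[O:5][CH2:9]1`

A methyl group stands on C4 and a cyclopentyl group on C2 in `C[C:4]1=[C:2](C2CCCC2)[CH2:8][C:1](=O)[O:5][CH2:9]1`, at the two ends of the ring double bond. The methylene C8 links C2 to the carbonyl carbon C1, and the methylene C9 links C4 to the ring oxygen O5. The molecule as a whole has a six-membered ring. The step as drawn is `C[C:4]1=[C:2](C2CCCC2)[CH2:8][C:1](=O)[O:5][CH2:9]1>>C[C:4]([C:2](C1CCCC1)=[CH2:8])=[CH2:9].O=[C:1]=[O:5]`. C8-C1 and C9-O5 break, C8-C2, C4-C9 and C1-O5 rise to double bonds, and C2-C4 drops to a single bond. C1 leaves with O5 and its carbonyl oxygen as `O=C=O`, and the remaining carbons give the diene `C=C(C)C(=C)C1CCCC1`. As drawn, from left to right, this step is a retro-hetero-Diels-Alder loss of carbon dioxide from a 3,6-dihydro-2-pyranone to a diene.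

The forecaster reasoned that two single bonds would have to stretch together before the new pi bonds were formed. It expected the carbon dioxide to gain its full stabilization only late on the path. The forecaster thought that the methyl and cyclopentyl groups would help somewhat by stabilizing partial radical or allylic character at C4 and C2. For the overall change, the forecaster judged that trading two single bonds for two pi bonds would normally cost energy. It argued that the conjugated diene and the exceptional stability of carbon dioxide would tip the balance. It expected the step to run downhill in electronic energy.

The level is ωB97M-V/def2-TZVP//B3LYP-D3(BJ)/def2-SVP in the gas phase and the energies are given in electronic energy, unless something else is named; a barrier is counted from the reactant at its lowest located minimum. The calculation finds a barrier in electronic energy above the reactant at its lowest located minimum at ωB97M-V/def2-TZVP//B3LYP-D3(BJ)/def2-SVP in the gas phase that comes to 44.0 kcal/mol. The blind forecast of 40.0 kcal/mol for the barrier in electronic energy above the reactant at its lowest located minimum at ωB97M-V/def2-TZVP//B3LYP-D3(BJ)/def2-SVP in the gas phase came out 4.0 kcal/mol too low.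

Zero-point energy comes in first, and the step then shows a barrier in electronic energy with zero-point energy above the reactant at its lowest located minimum at ωB97M-V/def2-TZVP//B3LYP-D3(BJ)/def2-SVP in the gas phase that comes to 41.8 kcal/mol. For comparison, going from electronic energy to electronic energy with zero-point energy at B3LYP-D3(BJ)/def2-SVP in the gas phase lowers the barrier, counted from the reactant at its lowest located minimum, by 2.3 kcal/mol. Enthalpy comes next, with a barrier in enthalpy above the reactant at its lowest located minimum at ωB97M-V/def2-TZVP//B3LYP-D3(BJ)/def2-SVP in the gas phase that comes to 41.9 kcal/mol. The free energy of activation is the difference in free energy between the saddle point and the reactant minimum. In its harmonic form the step has a barrier in free energy (harmonic, 1 atm) above the reactant at its lowest located minimum at ωB97M-V/def2-TZVP//B3LYP-D3(BJ)/def2-SVP in the gas phase that comes to 41.6 kcal/mol. In the same comparison as before, going from electronic energy to free energy (harmonic, 1 atm) at B3LYP-D3(BJ)/def2-SVP in the gas phase lowers the barrier, counted from the reactant at its lowest located minimum, by 2.4 kcal/mol. The treatment of low modes brings a barrier in free energy (low modes after Grimme, 1 atm) above the reactant at its lowest located minimum at ωB97M-V/def2-TZVP//B3LYP-D3(BJ)/def2-SVP in the gas phase that comes to 41.6 kcal/mol. The standard state is the remaining choice, with a barrier in free energy (harmonic, 1 M) above the reactant at its lowest located minimum at ωB97M-V/def2-TZVP//B3LYP-D3(BJ)/def2-SVP in the gas phase that comes to 41.6 kcal/mol. Both choices at once give a barrier in free energy (low modes after Grimme, 1 M) above the reactant at its lowest located minimum at ωB97M-V/def2-TZVP//B3LYP-D3(BJ)/def2-SVP in the gas phase that comes to 41.6 kcal/mol.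

The level of theory is a separate matter. On the geometries optimised at B3LYP-D3(BJ)/def2-SVP, the saddle point's and those of the minima on both sides, the barrier in electronic energy above the reactant at its lowest located minimum in the gas phase comes to 38.2 kcal/mol at B3LYP-D3(BJ)/def2-SVP, 47.1 kcal/mol at M06-2X/6-31G(d), 41.4 kcal/mol at PBE0-D3(BJ)/def2-TZVP, 41.8 kcal/mol at ωB97X-D/6-311+G(d,p) and 44.0 kcal/mol at ωB97M-V/def2-TZVP. In turn, going from B3LYP-D3(BJ)/def2-SVP to M06-2X/6-31G(d)//B3LYP-D3(BJ)/def2-SVP, in electronic energy in the gas phase, raises the barrier, counted from the reactant at its lowest located minimum, by 8.9 kcal/mol. Likewise, going from B3LYP-D3(BJ)/def2-SVP to PBE0-D3(BJ)/def2-TZVP//B3LYP-D3(BJ)/def2-SVP, in electronic energy in the gas phase, raises the barrier, counted from the reactant at its lowest located minimum, by 3.2 kcal/mol, and going from B3LYP-D3(BJ)/def2-SVP to ωB97X-D/6-311+G(d,p)//B3LYP-D3(BJ)/def2-SVP, in electronic energy in the gas phase, raises the barrier, counted from the reactant at its lowest located minimum, by 3.6 kcal/mol.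

The path closes with a reaction energy of 2.8 kcal/mol in electronic energy between the minima at the two ends of the path at ωB97M-V/def2-TZVP//B3LYP-D3(BJ)/def2-SVP in the gas phase. The geometry's own level yields a reaction energy of 2.4 kcal/mol in electronic energy between the minima at the two ends of the path at B3LYP-D3(BJ)/def2-SVP in the gas phase. The products show a reaction energy of 4.2 kcal/mol in electronic energy between the separate, relaxed molecules of the two sides at ωB97M-V/def2-TZVP//B3LYP-D3(BJ)/def2-SVP in the gas phase. The blind forecast of -12.0 kcal/mol for the reaction energy in electronic energy between the separate, relaxed molecules of the two sides at ωB97M-V/def2-TZVP//B3LYP-D3(BJ)/def2-SVP in the gas phase came out 16.2 kcal/mol too low.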